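Start with the bonds you have to make in `CC(C)/[CH:3]=[S+:8]/[O-:5].N#CC[C:9]#[CH:4]>>CC(C)[C@@H:3]1[S:8][O:5][C:9](CC#N)=[CH:4]1`: C3-C4 and O5-C9 are the new ones. No bond breaks outright. C3-S8 drops to a single bond, and C4-C9 goes from the triple bond on the left to the double bond on the right. The step drawn here, read from left to right, is a 1,3-dipolar cycloaddition of a sulfine (a thiocarbonyl oxide) to an alkyne. This sulfine has two forms, and this step starts from the one with the larger group on carbon across from the oxygen; its barrier and reaction energy count from that form alone. Partner A is `CC(C)/[CH:3]=[S+:8]/[O-:5]`, which bears C3, O5 and S8, and partner B is `[CH:4]#[C:9]CC#N`, which bears C4 and C9.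

What sits on the reacting atoms? C3 carries the isopropyl group and one hydrogen. C4 is the alkyne end with its hydrogen, and C9 carries the cyanomethyl group. S8 and O5 stay bonded to each other, and the product, `CC(C)[C@H]1C=C(CC#N)OS1`, is a ring of five atoms with sulfur next to oxygen. So you have several open questions: what does the saddle point look like, who gives electrons to whom, and what does each partner pay?

Take the transition state now. By bond order is meant the Wiberg bond order in the IAO basis, by charge the IAO charge, at B3LYP-D3(BJ)/def2-SVP. How long are the new bonds there? The optimised structure has lengths of 2.17 Å for C3-C4 and 2.22 Å for O5-C9 at the transition state. Set those beside the finished ring, which has C3-C4 at 1.51 Å at the product end of the path and O5-C9 at 1.36 Å. How far has each bond come in bonding terms? C3-C4 stands at 35% of its change in bond order at the transition state, and O5-C9 stands at 24% of its change in bond order. And the old multiple bonds? At this point you find a bond order of 1.34 for C3-S8 and a bond order of 2.50 for C4-C9. Where does that put the saddle point on the path? The transition state is early, and the path runs in one stage.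

Which partner gives electrons? Look at the two possible orbital pairings: the gap from the HOMO of partner B to the LUMO of partner A at B3LYP-D3(BJ)/def2-SVP, 6.2 eV, is smaller than the gap from the HOMO of partner A to the LUMO of partner B at B3LYP-D3(BJ)/def2-SVP, 6.7 eV. Now look at the charge itself: the calculation places a net charge of -0.02 e on partner A at the transition state and a net charge of 0.02 e on partner B at the transition state.

What does it cost to bend each partner into shape? The level is ωB97M-V/def2-TZVP//B3LYP-D3(BJ)/def2-SVP in the gas phase, the energies are given in electronic energy and a barrier is counted from the separated molecules, unless something else is named. The electronic distortion energy of partner B at B3LYP-D3(BJ)/def2-SVP in the gas phase, 8.9 kcal/mol, is smaller than that of partner A, 12.7 kcal/mol. Against that cost stands an electronic interaction energy of -13.6 kcal/mol between the two distorted partners at the transition state at B3LYP-D3(BJ)/def2-SVP in the gas phase.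

How high is the climb, then? The calculation gives a barrier of 18.4 kcal/mol at ωB97M-V/def2-TZVP//B3LYP-D3(BJ)/def2-SVP in the gas phase, in electronic energy, above the separated molecules. And where does the step end? It ends with a reaction energy of -57.5 kcal/mol at ωB97M-V/def2-TZVP//B3LYP-D3(BJ)/def2-SVP in the gas phase, in electronic energy, between the separate, relaxed molecules of the two sides.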